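Problem. An enol ether and a small amidine combine as `CO[C:6](C)=[CH2:3].[H]/N=[CH:8]/[NH2:5]>>[H]/N=[CH:8]/[CH2:3][C:6](C)(OC)[NH2:5]`. How high is the barrier, and what kind of transition state is it in its position between reactants and product? Give the answer in this convention. The energies are electronic energies at B3LYP-D3/TZVP in the gas phase, each side as the set optimised it, each molecule on its own: the energies and the saddle point come from the RGD1 data set, which assigned the saddle point to this reaction with a trained classifier and reports no path followed from it at a DFT level. Ours are the bond orders (Wiberg, IAO basis) and the IAO charges, at B3LYP-D3(BJ)/def2-SVP on the set's geometries.

Solution. Read the drawn structures side by side. In the reactants C3 is the methylene end of a double bond to C6, and C6 carries a methyl and a methoxy group. In the other molecule C8 sits between the imine nitrogen and the amino nitrogen N5. In the product C8 is attached to C3, while N5 is attached to C6 and is no longer bonded to C8. So two bonds form, C3-C8 and C6-N5, and one breaks, N5-C8. C6-C3 drops to a single bond. The net result puts the two carbons of the alkene in between C8 and N5.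

What kind of transition state does that call for? The four reacting atoms C3, C6, N5 and C8 make up a ring of four atoms there. What are the distances around it? The optimised saddle point has C3-C8 at 1.72 Å and C6-N5 at 1.95 Å and N5-C8 at 1.52 Å at the transition state.

How far has each of the three bonds come? In bond order terms, C3-C8 has made 70% of its change in bond order, and C6-N5 has made 45% of its change in bond order. For the breaking bond, N5-C8 has made 27% of its change in bond order. What remains of the alkene double bond? The analysis shows a C6-C3 bond order of 1.09.

Where does that place the saddle point as a whole? The computed shares say that on average the three forming and breaking bonds stand at 47% of their change in bond order, and the saddle point is central.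

Now the energies. How high is the climb? The calculation finds a barrier above the separate reactants that comes to 51.8 kcal/mol. What does the overall change come to? The two sides are set apart by a -15.1 kcal/mol reaction energy. For the way back there is a reverse barrier of 66.8 kcal/mol above the product.

The answer: a barrier of 51.8 kcal/mol above the separate reactants at B3LYP-D3/TZVP; a central transition state.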